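`CC(C)C[C@@:5]1(C)[CH:9]=[CH:4][CH2:1][S:8]1(=O)=O`

Two bonds have to break, C5-S8 and C1-S8, and both of them end at the same sulfur atom, S8, which departs with its two oxygens as sulfur dioxide, `O=[S:8]=O`. Reading round the ring of the reactant gives S8, C5, C9, C4, C1 and back to S8: C5 carries a methyl group and an isobutyl group, C9 and C4 share the double bond of the ring, and C1 is a methylene carbon. In the carbon chain that remains, C5-C9 and C4-C1 each rise to a double bond, and C9-C4 drops to a single bond. The methyl and isobutyl groups stay on C5 in the product.

The new double bond between C5 and C9 can come out with two geometries, and this is the fork. The E-alkene path is `CC(C)C[C@@:5]1(C)[CH:9]=[CH:4][CH2:1][S:8]1(=O)=O>>CC(C)C/[C:5](C)=[CH:9]/[CH:4]=[CH2:1].O=[S:8]=O`. The Z-alkene path is `CC(C)C[C@:5]1(C)[CH:9]=[CH:4][CH2:1][S:8]1(=O)=O>>CC(C)C/[C:5](C)=[CH:9]\[CH:4]=[CH2:1].O=[S:8]=O`. The reactants drawn for the two paths are mirror images, but either enantiomer can take either path. The list of changing bonds is the same on both, and the paths go by the names of their products.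

Three questions stand open. How long are C5-S8 and C1-S8 at each transition state? How far has each of them come in bond order? What barrier does each path have from the common zero, and is there a gap between the two?

The bond orders are of Wiberg's kind, in the IAO basis, at B3LYP-D3(BJ)/def2-SVP. The saddle point of the first path shows lengths of 2.53 Å for C5-S8 and 2.18 Å for C1-S8 at the E-alkene transition state. C5-S8 has covered 69% of the way to its product bond order, and C1-S8 has covered 45% of the way to its product bond order. On the second path, the optimised structure has lengths of 2.41 Å for C5-S8 and 2.29 Å for C1-S8 at the Z-alkene transition state. C5-S8 has covered 61% of the way to its product bond order, and C1-S8 has covered 52% of the way to its product bond order.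

For the heights of the two saddle points, energies are given in electronic energy at ωB97M-V/def2-TZVP//B3LYP-D3(BJ)/def2-SVP in the gas phase, unless something else is named, and a barrier is counted from the reactant at its lowest located minimum. Set side by side, the barrier in electronic energy above the reactant at its lowest located minimum at ωB97M-V/def2-TZVP//B3LYP-D3(BJ)/def2-SVP in the gas phase on the E-alkene path, 36.0 kcal/mol, and that on the Z-alkene path, 35.3 kcal/mol, are about the same. Is there a gap between them? The barrier in electronic energy above the reactant at its lowest located minimum at ωB97M-V/def2-TZVP//B3LYP-D3(BJ)/def2-SVP in the gas phase of the Z-alkene path and that of the E-alkene path lie 0.7 kcal/mol apart, which counts as about the same. The Z-alkene path and the E-alkene path lie too close to name a winner.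

The two saddle points can now be compared one bond at a time. Start with the bond from S8 to the carbon that bears the two alkyl groups: C5-S8 at the E-alkene transition state, 2.53 Å, is longer than that bond at the Z-alkene transition state, 2.41 Å. In bond order, the share of its change in bond order that C5-S8 has made at the Z-alkene transition state, 61%, is smaller than that at the E-alkene transition state, 69%. Now the bond from S8 to the methylene carbon: C1-S8 at the E-alkene transition state, 2.18 Å, is shorter than that bond at the Z-alkene transition state, 2.29 Å. In bond order, the share of its change in bond order that C1-S8 has made at the E-alkene transition state, 45%, is smaller than that at the Z-alkene transition state, 52%.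

Within a single path, how do the two breaking bonds compare? At the E-alkene transition state, C5-S8 is further along than C1-S8, and C5-S8 at the E-alkene transition state, 2.53 Å, is longer than C1-S8, 2.18 Å. On the Z-alkene path, C5-S8 at the Z-alkene transition state, 2.41 Å, is longer than C1-S8, 2.29 Å. As for the place of the saddle point along the path, the transition state is central in both paths.

What about the two ends of the reaction? The reaction energy in electronic energy between the separate, relaxed molecules of the two sides at ωB97M-V/def2-TZVP//B3LYP-D3(BJ)/def2-SVP in the gas phase on the E-alkene path, 15.9 kcal/mol, and that on the Z-alkene path, 15.8 kcal/mol, are about the same. The method that supplied the geometries gives its own pair of barriers: the barrier in electronic energy above the reactant at its lowest located minimum at B3LYP-D3(BJ)/def2-SVP in the gas phase on the E-alkene path, 22.5 kcal/mol, is lower than that on the Z-alkene path, 23.9 kcal/mol.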